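A diazo ketone, an acetyl group on a diazomethine carbon that carries the linear chain of two nitrogen atoms, meets isobutene, an alkene with two methyl groups on one carbon and a methylene end: `CC(=O)[CH:1]=[N+:5]=[N-:7].C[C:6](C)=[CH2:9]>>CC(=O)[C@H:1]1[N:5]=[N:7][CH2:9][C:6]1(C)C`. As drawn, C1-C6 forms and N7-C9 forms, so a ring of five atoms closes, a pyrazoline with the acetyl group next to the quaternary carbon. In the calculation the reactant end of the path is one complex in which the two partners lie side by side.

Atom by atom, the IAO charge, at B3LYP-D3(BJ)/def2-SVP, in e at the reactant end of the path, then at the transition state, then at the product end: C1 -0.27, -0.18, -0.09; N5 0.24, 0.09, -0.13; N7 -0.09, -0.07, -0.10; C6 0.05, 0.04, 0.04; C9 -0.34, -0.30, -0.18. N5 is the central nitrogen of the diazo group, drawn with a positive formal charge in the diazo ketone and neutral in the ring, where it sits between C1 and N7; the largest shift toward negative charge among the labelled atoms on the way to the transition state is N5's: 0.15 e. Of the whole shift in charge on the labelled atoms the larger part lies after the transition state.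

The Wiberg bond orders (IAO basis, at B3LYP-D3(BJ)/def2-SVP) of the bonds that change, again at the reactant end of the path, the transition state and the product end: C1-C6 0.00, 0.34, 0.95; N7-C9 0.00, 0.39, 0.99; C1-N5 1.38, 1.21, 0.98; C6-C9 1.90, 1.49, 0.97; N5-N7 2.39, 2.25, 1.96. C1-C6 joins the carbon that bears the acetyl group to the alkene carbon that bears the two methyl groups, and in the mode that belongs to the single imaginary frequency of 464i cm-1 at the transition state, C1-C6 has the largest share of the stretching of the two forming bonds: 56%. At N5 two of the changing bonds end, one to the carbon next to the acetyl group and one to the terminal nitrogen. Reactant end of the path, transition state, product end: in that order, the sum of the Wiberg orders of the changing bonds that end at one atom: N5 (C1-N5 and N5-N7): 3.77, 3.46, 2.94, the transition state's neither the lowest nor the highest of the three by as much as 0.10. For the ring closure of diazo ketone and isobutene through a saddle point whose reacting atoms form a ring of five atoms, in the s-trans shape, the computation yields a barrier in electronic energy above the separated molecules at ωB97M-V/def2-TZVP//B3LYP-D3(BJ)/def2-SVP in the gas phase that comes to 22.2 kcal/mol.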